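How far along its path does the saddle point of this ketene step lie, and where does that place it among steps of its kind?

Let us start at the reactant end of the path, where the two partners stand as a complex and every bond is still as drawn on the left of this scheme: `O=[C:5]=[CH:3]Br.C1[CH:2]=[CH:1]1>>O=[C:5]1[C@H:3](Br)[C@H:1]2C[C@@H:2]12`.

As drawn, from left to right, this step is a [2+2] cycloaddition of a ketene with an alkene to a cyclobutanone.

Take the partners one at a time. The ketene `O=[C:5]=[CH:3]Br` has its central carbon, C5, joined by double bonds to oxygen and to C3. C5 carries nothing else. C3, the end carbon, carries one bromine atom and one hydrogen atom. The alkene `[CH:1]1=[CH:2]C1` is a cyclopropene: C1 and C2 are joined by the double bond, each carries one hydrogen atom, and a methylene carbon is bonded to both of them, closing a three-membered ring. As drawn, the two alkene carbons carry the same groups, so the labels C1 and C2 are told apart by their new partners.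

Now read across to the right-hand side. Two bonds form, C3-C1 and C5-C2, so the two carbons of the ketene and the two carbons of the alkene are joined at both ends. In the same step C3-C5 drops to a single bond and C2-C1 drops to a single bond. Each of these stays in the product as a ring bond. The product `O=[C:5]1[C@H:3](Br)[C@H:1]2C[C@@H:2]12` has a four-membered ring of C5, C3, C1 and C2, and that ring shares C2-C1 with the three-membered ring. C5 keeps its double bond to oxygen. C3 keeps its bromine and its hydrogen and stands next to that carbonyl carbon. C1 and C2 each keep their hydrogen and their bond to the methylene carbon.

That gives the question its exact form. The path was followed from the saddle point down to both ends, the complex on one side and the product on the other. What we want is the share of its change that each of C3-C1 and C5-C2 has made at the saddle point, and where that share stands among steps of the same class.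

Energies are electronic, at B3LYP-D3(BJ)/def2-SVP in the gas phase, counted from the complex of the two partners; how far a bond has come means the share made of its change in Wiberg bond order between the path's two ends. The barrier comes to 14.3 kcal/mol, the reaction energy to -54.9 kcal/mol. At the saddle point C3-C1 measures 2.70 Å (bond order 0.19) and C5-C2 measures 1.87 Å (bond order 0.45). On the mean the two forming bonds have come 32% of their way at the saddle point; the 53 steps of its class computed alike show a median of 41%, eight of ten between 26% and 49%: this step lies inside that span. Halved at the median of their reaction energies, -28.4 kcal/mol, these steps show a median of 30% at the saddle points of the more downhill half and of 47% in the other half: in this class the bonds have come less far at the saddle points of the more downhill steps; this step is of the more downhill half. Its class beside two others computed alike, in the order of their median reaction energies; each gives that median and the median of how far the bonds have come at the saddle points: 405 steps of the kind a 1,3-dipolar cycloaddition of a sulfine (a thiocarbonyl oxide) to an alkyne: -57.5 kcal/mol, 30%; this step's own class, 53 steps: -28.4 kcal/mol, 41%; 158 steps of the kind a loss of carbon monoxide from a furan-2,3-dione to an alpha-oxoketene: +18.8 kcal/mol, 69%. Over the steps of this step's class the bond in C3-C1's place is the further along at the saddle point in 0 of every 100, the one in C5-C2's place in 100; in 0 the two are level or no call can be made; in this step C5-C2 is the further along. At the more reliable ωB97M-V/def2-TZVP the median reaction energy for the 1,3-dipolar cycloaddition of a sulfine to an alkyne would be about -50 kcal/mol in place of -57.5 kcal/mol.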